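Problem. The four-membered ring of `C[C@H]1CN[C@@H]1N` falls apart into two unsaturated fragments: `C[C@H:7]1[CH2:6][NH:2][C@@H:1]1N>>C/[CH:7]=[CH:1]/N.[NH:2]=[CH2:6]`. How high is the barrier of this step, and how long are the two breaking bonds, C7-C6 and C1-N2, at the transition state? On the convention of the answer: unless something else is named, an energy here is an electronic energy at B3LYP-D3/TZVP in the gas phase, and a barrier is counted from the reactant as the data set optimised it on its own. The energies are the RGD1 data set's own, at B3LYP-D3/TZVP; the set assigned the saddle point to this reaction with a trained classifier and reports no path followed from it at a DFT level; bond orders and charges are ours, at B3LYP-D3(BJ)/def2-SVP on the data set's geometries.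

Solution. The structures come before any number. The reactant is a saturated ring of four atoms, C1, N2, C6 and C7. C1 bears an amino group outside the ring and C7 bears a methyl group. On the product side C1 and C7 stay bonded and make up `C/[CH:7]=[CH:1]/N`, while N2 and C6 stay bonded and make up `[CH2:6]=[NH:2]`. Two opposite ring bonds are therefore lost: C7-C6 breaks and C1-N2 breaks. The two ring bonds between them remain: C1-C7 rises to a double bond and C6-N2 rises to a double bond. All four reacting atoms are the ring atoms themselves, so the transition state is a ring of four atoms.

The solver has three questions: how the stretching is shared between the two breaking bonds, how long each is at the saddle point, and what the step costs.

The forecaster reasoned that a thermal cleavage of two single bonds into two double bonds should avoid an even stretching of both. It reasoned that the amino group on C1 could lend its lone pair to C1 as C1-N2 stretches, and that N2 would keep the pair that goes into the imine. The forecaster concluded that C1-N2 should be the long bond at the transition state, with C7-C6 expected to be stretched but partly bonded. In the forecaster's view the methyl group on C7 would count for less than the amino group. For the energy, the forecaster argued that ring opening and the conjugated product should help, but that two single bonds would have to be largely given up before the new double bonds could repay the cost.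

For the geometry the calculation gives 1.80 Å for C7-C6 and 2.38 Å for C1-N2 at the transition state. On the carbon-carbon distance: the forecast of 1.95 Å for C7-C6 is 0.15 Å longer than the calculated value and counts as a hit. On the carbon-nitrogen distance: the forecast of 2.25 Å for C1-N2 is 0.13 Å shorter than the calculated value and counts as a hit.

Lengths alone do not say how much bonding remains, and bond orders address that question; the bond orders are of Wiberg's kind, in the IAO basis and the charges are IAO charges, at B3LYP-D3(BJ)/def2-SVP on the data set's geometries. On the two breaking bonds: the bond order of C1-N2 at the transition state, 0.19, is smaller than that of C7-C6, 0.62. On the share of each change: C7-C6 has made 38% of its change in bond order at the transition state, and C1-N2 has made 80% of its change in bond order. The two bonds that stay in the fragments show a bond order of 1.12 for C1-C7 and a bond order of 1.29 for C6-N2. As one figure for the evenness of the four changes the calculation gives a synchronicity of 0.64 at the transition state. The charges at the two ends of the long bond are the next thing to ask about: the calculation finds C1 with a charge of 0.19 e at the transition state and N2 with a charge of -0.75 e.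

The remaining question is the energy. The calculation gives a barrier of 58.1 kcal/mol in electronic energy at B3LYP-D3/TZVP in the gas phase (above the reactant as the data set optimised it on its own). On the barrier height: the blind forecast of 46.0 kcal/mol for the barrier in electronic energy at B3LYP-D3/TZVP in the gas phase (above the reactant as the data set optimised it on its own) lies 12.1 kcal/mol under the calculated value. For the balance between the two sides the calculation gives a reaction energy in electronic energy at B3LYP-D3/TZVP in the gas phase (between the molecules of the two sides, each as the data set optimised it on its own) that comes to 9.2 kcal/mol. For the back reaction, in which the two fragments close the ring again, it gives a reverse barrier of 49.0 kcal/mol in electronic energy at B3LYP-D3/TZVP in the gas phase (above the separate products, each as the data set optimised it on its own).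

The answer: a barrier of 58.1 kcal/mol in electronic energy at B3LYP-D3/TZVP in the gas phase (above the reactant as the data set optimised it on its own); C7-C6 at 1.80 Å and C1-N2 at 2.38 Å at the transition state.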